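Which bonds change in the step `CC1N[C:4](C)([CH3:2])[NH:5][C:6]1=O>>[H]/[N:5]=[C:4](\C)NC(C)[C:6](=O)[CH3:2]`, how far is its barrier corrected, and what margin does a further step of its class carry? At the saddle point the bonds change in a ring of four atoms, C2, C4, N5 and C6, whose four sides are the bonds that change. A carbon-carbon bond forms, a carbon-carbon bond breaks, a carbon-nitrogen bond breaks and a carbon-nitrogen single bond becomes a double bond: this step and the other members of its class, steps that start from one molecule, taken from two public data sets and computed anew, share this pattern of bonds. Membership goes by the changing bonds and by which of them share an atom, not by what else the molecule bears; the largest member has 10 non-hydrogen atoms.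

The reactant is one uncharged molecule built on a five-membered ring of three carbons and two nitrogens. C4 stands between the two ring nitrogens and carries two methyl groups, and C2 is the carbon of one of them. One of the ring nitrogens is N5, which bears a hydrogen and is joined to the carbonyl carbon C6; these two atoms are the nitrogen and the carbon of a cyclic amide. On its other side C6 is joined to a ring carbon bearing a methyl group and a hydrogen, and that carbon is joined to the second ring nitrogen, an amine nitrogen with one hydrogen, which closes the ring at C4.

The C4-C2 bond breaks, the N5-C6 bond breaks and opens the five-membered ring, the C2-C6 bond forms, and the C4-N5 bond rises to a double bond. The product is an open chain with two new groups: at one end a methyl ketone, in which C6 now bears C2 beside its oxygen, and at the other an amidine, in which C4 bears a methyl group and the chain nitrogen and is doubly bonded to N5, which bears a hydrogen.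

Measured from the minimum at the reactant end of the path, the two barriers share one level, B3LYP-D3(BJ)/def2-SVP, which also gave geometries and harmonic frequencies; the gas counts as ideal, 1 atm, 298.15 K; in this class one molecule passes through the saddle point. To reach a free energy of activation the electronic barrier is corrected for zero-point energy, for thermal enthalpy and, through minus the temperature times its change, for entropy. In electronic energy the barrier is 80.8 kcal/mol, in free energy 77.3 kcal/mol: this step's correction comes to -3.5 kcal/mol. Taken alone the entropy term amounts to -0.3 kcal/mol; with one molecule, translation is kept and rotation nearly so, and what changes is vibration. 151 steps counted for the class: a median correction of -3.0 kcal/mol, four in five between -4.1 kcal/mol and -1.5 kcal/mol; this step's correction lies inside that range. An estimate for a further step of the class: its electronic barrier with 3.0 kcal/mol taken off, give or take 1.5 kcal/mol; at least four counted steps in five bear that out. Checked on this step itself: 77.8 kcal/mol from the rule, 77.3 kcal/mol from the calculation, a distance of 0.5 kcal/mol, inside the margin.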